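`COC(=O)[C:6]1=[CH:5][CH:4]=[CH:1][CH2:3][S:7]1>>COC(=O)[C:6](/[CH:5]=[CH:4]\[CH:1]=[CH2:3])=[S:7]`

`C[Si](C)(C)C[C:6]1=[CH:5][CH:4]=[CH:1][CH2:3][S:7]1>>C[Si](C)(C)C[C:6](/[CH:5]=[CH:4]\[CH:1]=[CH2:3])=[S:7]`

Taken from left to right as drawn, the one reaction is a six-electron ring opening of a 2H-thiopyran, in which the bond from sulfur to the saturated ring carbon breaks, to an open-chain thiocarbonyl compound with a cis middle double bond and so is the other.

Both reactions share one core. On the left of each stands a six-membered ring of sulfur S7 and the carbons C6, C5, C4, C1 and C3, closed by the S7-C3 bond. On the right of each stands an open chain with a thiocarbonyl group at one end, S7 on C6, and a methylene group, C3, at the other. The bonds that differ between the two sides are the same for both members. The S7-C3 bond breaks, and the ring is gone. S7-C6 rises to a double bond, C3-C1 rises to a double bond, and C4-C5 rises to a double bond. C1-C4 drops to a single bond, and C5-C6 drops to a single bond. One group is changed. The methoxycarbonyl member carries a methoxycarbonyl group on C6, attached through its carbonyl carbon. The (trimethylsilyl)methyl member carries a (trimethylsilyl)methyl group on C6, attached through its methylene carbon. On each side the group stands on C6, an atom whose bonds change, and the neighbouring S7 is the sulfur of the broken bond.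

Neither kind of energy has structures of its own: structures and harmonic frequencies are those of B3LYP-D3(BJ)/def2-SVP; a reaction energy is, for both members, the difference between the reactant and the product, each at its lowest located minimum, left-hand side subtracted from right-hand side; two reaction energies within 1.0 kcal/mol of each other are too close to call; otherwise the more negative one is named as the lower; only the kind of energy changes; level and medium stay B3LYP-D3(BJ)/def2-SVP and the gas phase; each free energy is that of ideal gases at 1 atm and 298.15 K. The methoxycarbonyl member's reaction energy in electronic energy amounts to 19.2 kcal/mol, the (trimethylsilyl)methyl member's to 13.1 kcal/mol, so that the (trimethylsilyl)methyl member lies 6.1 kcal/mol lower. The reaction energies in free energy are 16.5 kcal/mol (the methoxycarbonyl member) and 10.4 kcal/mol (the (trimethylsilyl)methyl member); the difference comes to 6.1 kcal/mol, and the lower value belongs to the (trimethylsilyl)methyl member. The (trimethylsilyl)methyl member's reaction energy less the methoxycarbonyl member's equals the energy of an exchange on paper, in which the (trimethylsilyl)methyl member's reaction runs forwards and the methoxycarbonyl member's backwards. From electronic energy to free energy, -2.7 kcal/mol is the shift of the methoxycarbonyl member's reaction energy and -2.7 kcal/mol that of the (trimethylsilyl)methyl member's: the difference stays at -6.1 kcal/mol, the same to the tenth. For this class the count runs over 222 pairs, which draw on 205 reactions: a reaction energy shifts by 2.8 kcal/mol in the median, a difference by 0.3 kcal/mol (sizes only); eight in ten differences change by 0.6 kcal/mol at most; a lower member can be named in electronic energy in 181 pairs: in free energy the same member is lower in 171, the other in none, and the call is too close in 10; this pair was itself counted. Given a further pair from this class, the difference in free energy can be put equal to the one in electronic energy, a rule that is off by 0.6 kcal/mol or less eight times out of ten; in 171 of the 181 ranked pairs the lower member stays the same; for a single reaction energy the median shift is 2.8 kcal/mol, two times the difference's 0.3 kcal/mol or more; agreement between the two settings is counted; the accuracy of the harmonic treatment is a separate matter. The rule holds exactly here: the difference is the same to the tenth at both settings; the ranking is the same both times: the (trimethylsilyl)methyl member lies lower in electronic energy and in free energy.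

How often such an estimate holds was counted on some computed cases of the class; for further cases it may hold less often.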